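Each partner in this case carries its substituents directly on a reacting atom, as the reaction shows: `FC(F)(F)[C:3]#[N+:6][O-:1].C[C:7](C)=[CH2:9]>>C[C:7]1(C)[C:3](C(F)(F)F)=[N:6][O:1][CH2:9]1`. The nitrile oxide `[O-:1][N+:6]#[C:3]C(F)(F)F` has a trifluoromethyl group on C3, and C3 is joined by a triple bond to N6. N6 bears a formal positive charge, and O1, attached to N6 by a single bond, bears a formal negative charge. Its partner `[CH2:9]=[C:7](C)C` is an alkene with a double bond between C7 and C9. C7 bears two methyl groups, and C9 is a methylene end with two hydrogens. C3, N6 and O1 make a chain of three atoms, with C3 and O1 at its ends, while C7 and C9 make a unit of two atoms.

The product `C[C:7]1(C)[CH2:9][O:1][N:6]=[C:3]1C(F)(F)F` is a ring of five atoms, in the sequence C7, C3, N6, O1, C9. Reading across the drawing, C3-C7 forms and O1-C9 forms, so the carbon with the trifluoromethyl group stands beside the carbon with the two methyl groups, and the oxygen is bonded to the methylene carbon. In the product C7 carries four carbon neighbours: its two methyl groups, C3 and C9. The formal charges on N6 and O1 are gone from the drawing of the product. No hydrogen moves and no atom leaves, and every atom of both reactants is found in the product. At the transition state the reacting atoms form a ring of five atoms. What the drawing leaves open is the height of the barrier on the way to the product.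

Each number in a solvent rests on single points at the gas-phase geometries, in electronic energy at B3LYP-D3(BJ)/def2-SVP, and is set against the gas phase; the barrier is counted from the complex of the two partners; up to 0.5 kcal/mol counts as about the same. The calculation gives this step a barrier of 16.3 kcal/mol in the gas phase. In acetonitrile the conductor-like model leaves the barrier unchanged to the tenth of a kcal/mol and SMD raises it by 0.4 kcal/mol: both count as about the same as in the gas phase. In toluene the conductor-like model leaves the barrier unchanged to the tenth of a kcal/mol and SMD raises it by 0.5 kcal/mol: both count as about the same as in the gas phase. In the conductor-like model the barrier comes out about the same in acetonitrile and in toluene: 0.0 kcal/mol apart. By charge is meant the IAO charge. The labelled atoms are C3, which bears the trifluoromethyl group, N6 and O1 of the nitrile oxide, and the alkene carbons C7 and C9; at them C3-C7 and O1-C9 form, C3-N6 drops to a double bond, C7-C9 drops to a single bond, and O1-N6 stands as a single bond on both sides of the drawing. The labelled atoms bear 0.25 e less charge, whatever its sign, at the transition state than at the reactant end of the path. Of every 100 steps computed alike whose labelled atoms bear over 0.10 e less charge, signs aside, at the transition state, acetonitrile in the conductor-like model lowers the barrier in 31, leaves it about the same in 38 and raises it in 31: this step is one of the 38 with about the same barrier; in SMD acetonitrile leaves this step's barrier about the same.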